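Two bonds have to be made in `[CH:8]#[N+:6][S-:2].CCO[C:9]1=[CH:7]CCC1>>CCO[C@@:9]12CCC[C@@H:7]1[S:2][N:6]=[CH:8]2`: C8-C9 and S2-C7. As drawn, from left to right, this step is a 1,3-dipolar cycloaddition of a nitrile sulfide to an alkene.

In `[CH:8]#[N+:6][S-:2]` three heavy atoms form a chain: C8 carries one hydrogen and a triple bond to N6, N6 carries a formal positive charge, and S2 at the other end carries a formal negative charge. The alkene `CCO[C:9]1=[CH:7]CCC1` is a five-membered carbocycle with an ethoxy group on one of its two alkene carbons. The ethoxy oxygen is bonded to C9, C7 carries one hydrogen, and C9-C7 is the double bond. The other three ring carbons of the alkene are methylene groups, and they stay as drawn in the product. The ethyl group on oxygen likewise stays as drawn. C8 is the end of the chain that has to bond to C9, and S2 is the end that has to bond to C7. C9-C7 drops to a single bond in the drawn product, and C8-N6 is drawn double there. The product `CCO[C@:9]12[CH:8]=[N:6][S:2][C@H:7]1CCC2` has two five-membered rings that share one bond. The shared bond is C9-C7, and the new ring runs through C9, C8, N6, S2 and C7. That ring carries no formal charge, and C9 and C7 are both drawn as stereocentres. C9 keeps the ethoxy group, and S2 stays bonded to N6.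

Energies and bond orders enter from here on. Throughout, barriers are counted from the complex of the two partners; unless something else is named they are given in electronic energy, in the gas phase, at B3LYP-D3(BJ)/def2-SVP. The bond orders are of Wiberg's kind, in the IAO basis. In the calculation, the path runs in one stage.

The pair to look at is C8 and C9, then S2 and C7. In the computed path, 25% into the stretch of the path in which the bonds change, the electronic energy at B3LYP-D3(BJ)/def2-SVP in the gas phase stands at 13.7 kcal/mol above the complex of the two partners; C8-C9 is 2.19 Å long (bond order 0.27), S2-C7 is 2.86 Å long (0.21). Where along this stretch does the transition state lie? The transition state lies at 29% of the stretch of the path in which the bonds change. How high does the energy stand at that saddle point? The climb comes out as a barrier of 13.8 kcal/mol in electronic energy above the complex of the two partners at B3LYP-D3(BJ)/def2-SVP in the gas phase. Beside it stands a barrier of 17.2 kcal/mol in electronic energy above the complex of the two partners at ωB97M-V/def2-TZVP//B3LYP-D3(BJ)/def2-SVP in the gas phase. How far have the two forming bonds come at that point? The two forming bonds have made 30% of their change in bond order at the transition state, on average: by that measure (under 40% early, over 60% late) it is early; where it lies on the way, in per cent of the stretch, is another measure.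

The atoms to look at once more are C8 and C9, and S2 and C7. Then, 75% into the stretch of the path in which the bonds change, the electronic energy at B3LYP-D3(BJ)/def2-SVP in the gas phase stands at 9.7 kcal/mol below the complex of the two partners; C8-C9 is 1.57 Å long (bond order 0.90), S2-C7 is 2.43 Å long (0.75). At 75% of that stretch the path is not yet at its end: the energy there lies 26.4 kcal/mol above the minimum at the product end of the path. The calculation gives a reaction energy in electronic energy between the minima at the two ends of the path at B3LYP-D3(BJ)/def2-SVP in the gas phase that comes to -36.1 kcal/mol. This step's reaction energy is better taken from ωB97M-V/def2-TZVP, which on the same geometries gives -45.6 kcal/mol.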